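In `C[n:4]1[n:1][c:3](C2CC2)[o:2][c:9]1=O>>C[N-:4][N+:1]#[C:3]C1CC1.O=[C:9]=[O:2]` the two bonds to be broken are C3-O2 and N4-C9, and the bonds that gain order between atoms already joined are C3-N1 and C9-O2. As drawn, from left to right, this step is a loss of carbon dioxide from a 1,3,4-oxadiazol-2(3H)-one to a nitrile imine.

What does the starting molecule look like? `C[n:4]1[n:1][c:3](C2CC2)[o:2][c:9]1=O` is a neutral five-membered ring with two nitrogen atoms, one ring oxygen and two carbon atoms. Going round it, N4 is joined to N1, N1 to C3, C3 to O2, O2 to C9, and C9 back to N4.

What sits at the reacting atoms? N4 bears a methyl group. C3 bears a cyclopropyl group, attached through one carbon of its three-membered ring. C9 bears a carbonyl oxygen outside the ring. N1 and O2 bear nothing beyond their two ring neighbours. The methyl and cyclopropyl groups stay as drawn on both sides of the arrow.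

How do the two broken bonds divide the ring? They cut it into two unequal parts: a chain of three atoms, N4, N1 and C3, and a pair, O2 and C9. The carbonyl oxygen stays with the pair.

What is new in the products? In `O=[C:9]=[O:2]`, C9-O2 rises to a double bond, so C9 now bears two double bonds to oxygen. In `C[N-:4][N+:1]#[C:3]C1CC1`, C3 and N1 share a triple bond, N1 carries a formal positive charge, and N4 carries a formal negative charge. The one ring left in the products is the cyclopropyl ring.

Electronic energies in the gas phase, barriers from the reactant at its lowest located minimum; both levels on geometries from B3LYP-D3(BJ)/def2-SVP.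

+5.0 kcal/mol: by so much this step's barrier moves from B3LYP-D3(BJ)/def2-SVP, 52.3 kcal/mol, to ωB97M-V/def2-TZVP, 57.3 kcal/mol. In its class, 83 steps computed alike, the same change comes to +5.6 kcal/mol in the median and to between +5.0 kcal/mol and +6.7 kcal/mol in eight of ten: this step lies at the lower edge of that span. Add the class's median to a barrier at B3LYP-D3(BJ)/def2-SVP: in eight of ten or more of these steps the sum lay within 1.1 kcal/mol of the barrier at ωB97M-V/def2-TZVP; on a next step of the class allow for as much. This step's own sum, 57.9 kcal/mol, misses its barrier at ωB97M-V/def2-TZVP by 0.6 kcal/mol: within the allowance; with nothing added the two barriers lie 5.0 kcal/mol apart; this step is one of the 83 steps counted.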